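A: In `N#Cc1cccc([N+:3]([CH-:7][CH:9]=[CH2:2])=[CH2:1])c1>>N#Cc1cccc([N:3]2[CH:7]=[CH:9][CH2:2][CH2:1]2)c1`, the bond to make is C1-C2, and no bond is broken outright. N3-C1 drops to a single bond, C9-C2 drops to a single bond, and C7-C9 rises to a double bond.

B: The product carries a ring of five atoms that holds the nitrogen, and the formal charges of the reactant are gone.

A: As drawn, from left to right, this step is a 1,5-electrocyclisation of a C-vinyl azomethine ylide.

B: How high is the barrier, then? And how many different numbers can be quoted for this one saddle point?

A: Let us fix the convention. Barriers are counted from the reactant at its lowest located minimum; unless something else is named they are given in electronic energy, in the gas phase, at ωB97M-V/def2-TZVP//B3LYP-D3(BJ)/def2-SVP.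

B: Then give me the plain number.

A: The saddle point carries a 7.0 kcal/mol barrier in electronic energy above the reactant at its lowest located minimum at ωB97M-V/def2-TZVP//B3LYP-D3(BJ)/def2-SVP in the gas phase.

B: What happens once zero-point energy is included?

A: The saddle point then carries a 7.4 kcal/mol barrier in electronic energy with zero-point energy above the reactant at its lowest located minimum at ωB97M-V/def2-TZVP//B3LYP-D3(BJ)/def2-SVP in the gas phase. Going from electronic energy to electronic energy with zero-point energy at B3LYP-D3(BJ)/def2-SVP in the gas phase moves the barrier, counted from the reactant at its lowest located minimum, by 0.4 kcal/mol, which counts as about the same.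

B: And in enthalpy?

A: Here the saddle point carries a 6.7 kcal/mol barrier in enthalpy above the reactant at its lowest located minimum at ωB97M-V/def2-TZVP//B3LYP-D3(BJ)/def2-SVP in the gas phase. Going from electronic energy to enthalpy at B3LYP-D3(BJ)/def2-SVP in the gas phase moves the barrier, counted from the reactant at its lowest located minimum, by 0.3 kcal/mol, which counts as about the same.

B: Now free energy, with the harmonic treatment of all modes.

A: That treatment gives an 8.3 kcal/mol barrier in free energy (harmonic, 1 atm) above the reactant at its lowest located minimum at ωB97M-V/def2-TZVP//B3LYP-D3(BJ)/def2-SVP in the gas phase. Going from electronic energy to free energy (harmonic, 1 atm) at B3LYP-D3(BJ)/def2-SVP in the gas phase raises the barrier, counted from the reactant at its lowest located minimum, by 1.3 kcal/mol.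

B: And with the low modes handled after Grimme?

A: Those give an 8.1 kcal/mol barrier in free energy (low modes after Grimme, 1 atm) above the reactant at its lowest located minimum at ωB97M-V/def2-TZVP//B3LYP-D3(BJ)/def2-SVP in the gas phase. Going from electronic energy to free energy (low modes after Grimme, 1 atm) at B3LYP-D3(BJ)/def2-SVP in the gas phase raises the barrier, counted from the reactant at its lowest located minimum, by 1.1 kcal/mol.

B: What does the standard state mean for these numbers?

A: For a dissolved species, the standard state is the fixed reference concentration at which its free energy is quoted. With that reference, the harmonic treatment gives an 8.3 kcal/mol barrier in free energy (harmonic, 1 M) above the reactant at its lowest located minimum at ωB97M-V/def2-TZVP//B3LYP-D3(BJ)/def2-SVP in the gas phase. The treatment after Grimme gives an 8.1 kcal/mol barrier in free energy (low modes after Grimme, 1 M) above the reactant at its lowest located minimum at ωB97M-V/def2-TZVP//B3LYP-D3(BJ)/def2-SVP in the gas phase.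

B: Every barrier so far counts from the reactant at its lowest located minimum. What about the minimum at the reactant end of the path?

A: The saddle point carries a 7.8 kcal/mol barrier in electronic energy above the minimum at the reactant end of the path at ωB97M-V/def2-TZVP//B3LYP-D3(BJ)/def2-SVP in the gas phase.

B: And where does the step lead?

A: The calculation gives a reaction energy of -50.1 kcal/mol in electronic energy between the minima at the two ends of the path at ωB97M-V/def2-TZVP//B3LYP-D3(BJ)/def2-SVP in the gas phase.

B: The step has a reaction energy of -45.0 kcal/mol in electronic energy between the minima at the two ends of the path at B3LYP-D3(BJ)/def2-SVP in the gas phase.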